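`O=[N+:5]([O-])[C:8]1([C:6](=[O:2])[O-:9])CC(Br)(Br)C1`

One bond has to break in this step, C6-C8, and the drawing shows no new bond between two atoms. The reaction as drawn is `O=[N+:5]([O-])[C:8]1([C:6](=[O:2])[O-:9])CC(Br)(Br)C1>>[O:2]=[C:6]=[O:9].[O-][N+:5]([O-])=[C:8]1CC(Br)(Br)C1`. The step drawn here, read from left to right, is a loss of carbon dioxide from a nitroacetate anion.

On the left stands a single anion. Its ring has four carbon atoms. One ring carbon carries two bromine atoms, and the ring carbon opposite it carries both a nitro group and a carboxylate group. That second ring carbon is C8. The nitrogen of the nitro group is N5, and the carboxylate group consists of C6 with O2 and O9. C8 has four neighbours on the left: C6, N5 and two ring methylene carbons. On the right it has three. C6 goes from three neighbours to two, and the species that holds it is carbon dioxide. The ring keeps its four carbon atoms on the right of the arrow, and its two bromine atoms stay on the same carbon.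

The formal charges move as well. O9 is negative on the left and neutral on the right, while the oxygen drawn doubly bonded to N5 on the left is negative on the right. Across the drawing, O9-C6 rises to a double bond, C8-N5 rises to a double bond and the double bond from N5 to oxygen drops to a single bond.

What the drawing leaves open concerns the path between its two ends: the height of that path and the place of the transition state on it. These are taken up in turn, going from the reactant end. For this purpose, energies are given in electronic energy at B3LYP-D3(BJ)/ma-def2-SVP (with p functions on hydrogen) in a conductor-like polarizable continuum model of water and a barrier is counted from the minimum at the reactant end of the path, unless something else is named; the geometries were optimised in that medium too. In the same way, the bond orders are of Wiberg's kind, in the IAO basis and the charges are IAO charges. Along the path the bonds change in one stage.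

Where along the path does the change in C6-C8 reach its midpoint? C6-C8 is half changed at 44% of the stretch of the path in which the bonds change.

C6-C8 remains the bond to look at. Once 51% of the stretch of the path in which the bonds change lies behind, the electronic energy at B3LYP-D3(BJ)/ma-def2-SVP (with p functions on hydrogen) in a conductor-like polarizable continuum model of water has come to 12.7 kcal/mol above the minimum at the reactant end of the path; C6-C8 measures 2.15 Å (bond order 0.34).

Where does the transition state lie? 66% of the stretch of the path in which the bonds change lies before the transition state.

How high does it stand? The calculation gives a barrier of 13.6 kcal/mol at B3LYP-D3(BJ)/ma-def2-SVP (with p functions on hydrogen) in a conductor-like polarizable continuum model of water, in electronic energy, above the minimum at the reactant end of the path. Right beside it stands a barrier of 16.9 kcal/mol at ωB97M-V/def2-TZVP//B3LYP-D3(BJ)/ma-def2-SVP (with p functions on hydrogen) in a conductor-like polarizable continuum model of water, in electronic energy, above the minimum at the reactant end of the path.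

How far has the bond change come at the transition state? Judged by how far the bond change has come at the transition state, 76% (under 40% early, over 60% late), the transition state is late; the per cent of the stretch says where it lies on the way, which is another measure.

The atoms to watch from here on are again C6 and C8. Once 97% of the stretch of the path in which the bonds change lies behind, the electronic energy at B3LYP-D3(BJ)/ma-def2-SVP (with p functions on hydrogen) in a conductor-like polarizable continuum model of water has come to 11.8 kcal/mol above the minimum at the reactant end of the path; C6-C8 measures 2.60 Å (bond order 0.05).

The path goes on beyond the point at 97% of that stretch: the energy there is still 2.2 kcal/mol above the minimum at the product end of the path. The step carries a 9.6 kcal/mol reaction energy at B3LYP-D3(BJ)/ma-def2-SVP (with p functions on hydrogen) in a conductor-like polarizable continuum model of water, in electronic energy, between the minima at the two ends of the path.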